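You start where the forecaster started. It saw the structures, the bonds that change, the level, the medium and what was asked, and it saw no number of the calculation. Take the same seat and look at the step as drawn: `CO[c:2]1[cH:7][cH:1]oc(=O)[cH:5]1.C[C:9]#[CH:3]>>CO[C:2]1=[CH:7][C@H:1]2OC(=O)[C@@H:5]1[CH:3]=[C:9]2C`. The step drawn here, read from left to right, is a Diels-Alder reaction of a 2-pyrone with an alkyne. Partner A is `CO[c:2]1[cH:7][cH:1]oc(=O)[cH:5]1`, which bears C1, C2, C5 and C7, and partner B is `[CH:3]#[C:9]C`, which bears C3 and C9.

What can you read off these drawings? Walk around the ring of partner A. C2 carries the methoxy group, then come C7, C1, the ring oxygen, the carbonyl carbon and C5, and C5 is bonded back to C2. So C1 sits beside the ring oxygen and C5 sits beside the carbonyl carbon. Partner B carries its methyl group on C9, and C3 carries a hydrogen. Two bonds form, C5-C3 and C1-C9. In the product C2-C7 is drawn as a double bond, and C3-C9 is drawn as a double bond too.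

Now, what would somebody make of this with no computer at hand? The forecaster reasoned that the ring would serve as the diene, with C1 and C5 as its two ends. It reasoned that the methoxy group on C2 would push electron density onto C5, which would make C5 the more nucleophilic end. The forecaster thought that the ring oxygen would feed density toward C7, and it judged C1 to be the poorer donor. The methyl group on C9 should shield that carbon, and it should leave C3 the better site for bonding. The forecaster concluded that C5-C3 would be noticeably more advanced than C1-C9 at the transition state, and that C1-C9 would be held back at a greater distance.

And the cost? The forecaster reasoned that the alkyne would be a sluggish partner, since its linear geometry would have to bend and it would lack strong activating groups. It argued that the pyrone would pay an extra price in giving up its delocalization. The forecaster chose to count from the preorganized complex and settled on a barrier from these arguments. It judged that the transition state would be central between reactant and product.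

So let us open the calculation, one bond at a time. Take C5-C3 to begin with: the optimised saddle point has C5-C3 measuring 2.21 Å at the transition state. The forecast of 2.15 Å for C5-C3 was 0.06 Å too short, which counts as a hit. Now the other new bond, where the same structure has C1-C9 measuring 2.18 Å. The forecast of 2.35 Å for C1-C9 was 0.17 Å too long. Set side by side, C5-C3 at the transition state, 2.21 Å, and C1-C9, 2.18 Å, are about the same. For scale, the path ends with C5-C3 measuring 1.53 Å at the product end of the path and C1-C9 measuring 1.53 Å.

For the next question you need a measure: charges are IAO charges and bond orders are Wiberg bond orders in the IAO basis, at B3LYP-D3(BJ)/def2-SVP. How far have the two new bonds come at the saddle point? The structure has a C5-C3 bond order of 0.35 at the transition state and a C1-C9 bond order of 0.35. And the bonds around them? In the same structure you find a C2-C7 bond order of 1.37 and a C3-C9 bond order of 2.43. C5-C3 has covered 35% of the way to its product bond order, and C1-C9 has covered 36% of the way to its product bond order. At the transition state, C1-C9 and C5-C3 are about equally far along, with a synchronicity of 0.99 at the transition state. The path has a single stage. The two forming bonds have made 36% of their change in bond order on average at the transition state. The blind forecast that the transition state would be central does not hold: this is an early transition state.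

That leaves the energies. What follows is free energy (low modes after Grimme, 1 atm) at PBE0-D3(BJ)/def2-TZVP on geometries from B3LYP-D3(BJ)/def2-SVP in the gas phase wherever nothing else is named, with each barrier counted from the complex of the two partners. Which pair of frontier orbitals lies closer? The gap from the HOMO of partner B to the LUMO of partner A at B3LYP-D3(BJ)/def2-SVP, 5.9 eV, is smaller than the gap from the HOMO of partner A to the LUMO of partner B at B3LYP-D3(BJ)/def2-SVP, 7.8 eV. Where does the electronic cost of reaching the saddle point sit? The electronic distortion energy of partner B at B3LYP-D3(BJ)/def2-SVP in the gas phase, 15.4 kcal/mol, is smaller than that of partner A, 21.9 kcal/mol. Between its two ends the path comes with a reaction energy in free energy (low modes after Grimme, 1 atm) between the minima at the two ends of the path at PBE0-D3(BJ)/def2-TZVP//B3LYP-D3(BJ)/def2-SVP in the gas phase that comes to -24.9 kcal/mol. And how high is the climb in free energy? Keeping the structures of the saddle point and of the minima on both sides as B3LYP-D3(BJ)/def2-SVP gave them, the barrier in free energy (low modes after Grimme, 1 atm) above the complex of the two partners in the gas phase is 32.4 kcal/mol at B3LYP-D3(BJ)/def2-SVP, 31.6 kcal/mol at B3LYP-D3(BJ)/6-31G(d), 34.3 kcal/mol at B3LYP-D3(BJ)/def2-TZVP, 37.0 kcal/mol at ωB97X-D/6-311+G(d,p) and 30.5 kcal/mol at PBE0-D3(BJ)/def2-TZVP. The blind forecast of 29.0 kcal/mol for the barrier in free energy (low modes after Grimme, 1 atm) above the complex of the two partners at PBE0-D3(BJ)/def2-TZVP//B3LYP-D3(BJ)/def2-SVP in the gas phase was 1.5 kcal/mol too low, which counts as a hit.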